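`O=C[C:2]1=[CH:9][CH2:5][S:6](=O)(=O)[CH2:3][CH:1]=[CH:4]1>>O=C/[C:2]([CH:9]=[CH2:5])=[CH:4]/[CH:1]=[CH2:3].O=[S:6]=O`

`N#Cc1cccc([C:2]2=[CH:9][CH2:5][S:6](=O)(=O)[CH2:3][CH:1]=[CH:4]2)c1>>N#Cc1cccc(/[C:2]([CH:9]=[CH2:5])=[CH:4]/[CH:1]=[CH2:3])c1.O=[S:6]=O`

Taken from left to right as drawn, each of the two reactions is a cheletropic loss of sulfur dioxide from a 2,7-dihydrothiepine 1,1-dioxide to a hexa-1,3,5-triene whose middle double bond is cis along the chain.

Same in the formyl member and the 3-cyanophenyl member: one molecule stands on the left-hand side, two on the right-hand side, and one of those two is sulfur dioxide. The left-hand molecule is a seven-membered ring of six carbons and one sulfur, and the sulfur carries two oxygens. Round the ring from the sulfur the atoms run S6, C5, C9, C2, C4, C1, C3 and back to S6. Beside the sulfur dioxide on the right-hand side stands an open carbon chain, C5, C9, C2, C4, C1, C3, with methylene ends at C5 and C3. Two bonds break: C5-S6 and C3-S6. On the right-hand side S6 is bonded to its two oxygens alone. C9-C2 and C4-C1, double on the left-hand side, drop to single bonds. C5-C9, C2-C4 and C1-C3, single on the left-hand side, rise to double bonds.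

The one changed group stands on C2 on both sides, directly on an atom whose bonds change. In the formyl member it is a formyl group, its carbon bonded to C2. In the 3-cyanophenyl member a phenyl ring carbon is bonded to C2. The cyano group stands further off, meta on that phenyl ring. C2 is not bonded to S6: on the left-hand side C9 and C5 lie between them on one way round the ring, C4, C1 and C3 on the other.

Which member has the lower, that is the more negative, reaction energy is said only for differences above 1.0 kcal/mol; the structures of reactants and products were optimised once, in the gas phase, and both media use them; a reaction energy is, for both members, the difference between the separate, relaxed molecules of the two sides, left-hand side subtracted from right-hand side; the reaction energies compared are electronic ones, from the single level B3LYP-D3(BJ)/def2-SVP.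

The formyl member's reaction energy in the gas phase amounts to 11.0 kcal/mol, the 3-cyanophenyl member's to 13.1 kcal/mol; the formyl member's reaction energy is the lower of the two, by 2.1 kcal/mol.

For the reaction energy in a conductor-like polarizable continuum model of toluene the calculation returns 12.7 kcal/mol for the formyl member and 14.9 kcal/mol for the 3-cyanophenyl member, so that the formyl member lies 2.2 kcal/mol lower.

Run the 3-cyanophenyl member's reaction forwards and the formyl member's backwards, on paper: the energy of that exchange is the 3-cyanophenyl member's reaction energy less the formyl member's.

The step from the gas phase to the conductor-like model of toluene changes the reaction energy of the formyl member by +1.7 kcal/mol and that of the 3-cyanophenyl member by +1.8 kcal/mol; the difference between the two changes by 0.1 kcal/mol, from +2.1 kcal/mol to +2.2 kcal/mol.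

From 92 reactions of this class 128 pairs were formed and counted: a pair's difference changes by a median of 0.2 kcal/mol, against 1.6 kcal/mol for a reaction energy alone, both as sizes; in eight pairs out of ten the change is 0.4 kcal/mol or less; 82 pairs can be ranked in the gas phase, and in the conductor-like model of toluene the ranking is unchanged in 75, reversed in none and lost, as too close, in 7; this pair was itself counted for the class.

If a pair is a new one of this class, take the difference as it stands in the gas phase and use that value in the conductor-like model of toluene: eight pairs out of ten stay within 0.4 kcal/mol; the ranking is kept in 75 of 82 ranked pairs; a difference changes by 0.2 kcal/mol in the median, a reaction energy on its own shifts by 1.6 kcal/mol: at least twice as much; whether the continuum model is right in itself, these counts do not say.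

This pair: a change of 0.1 kcal/mol in the difference, within the 0.4 kcal/mol that covers eight pairs in ten; and the formyl member keeps the lower reaction energy from the gas phase to the conductor-like model of toluene.

How often such an estimate holds was counted on some computed cases of the class; for further cases it may hold less often.

B3LYP-D3(BJ)/def2-SVP puts the gas-phase reaction energies too low: on the same geometries ωB97M-V/def2-TZVP gives +20.1 kcal/mol for the formyl member and +21.0 kcal/mol for the 3-cyanophenyl member. By those values the two reaction energies are too close to rank. In toluene, by the same solvent shifts as above, they become +21.8 kcal/mol for the formyl member and +22.8 kcal/mol for the 3-cyanophenyl member, so there the two reaction energies are too close to rank.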